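What sits on the reacting atoms can be read straight from the drawing: `O=[C:8]1[CH2:2]/[C:3](=C\c2ncco2)[O:6]1>>O=[C:8]=[CH2:2].C(c1ncco1)=[C:3]=[O:6]`. As drawn, from left to right, this step is a [2+2] cycloreversion of a 4-alkylidene beta-lactone to two ketenes.

The reactant is a four-membered ring of three carbons and one oxygen. C8 is the carbonyl carbon of the lactone: it carries a doubly bonded oxygen outside the ring and is tied to C2 and O6 inside it. C2 is a plain methylene, with two hydrogens and no other substituent, and it stands between C8 and C3. O6 is the ring oxygen, bonded to C3 and C8 and to nothing else. C3 is joined to C2 and O6 in the ring, and its remaining link is a double bond to a carbon outside the ring. That alkene carbon carries one hydrogen and an oxazole, a five-membered ring of three carbons, one nitrogen and one oxygen, attached through the carbon that stands between its nitrogen and its oxygen.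

The four ring atoms make up two pairs: C8 with C2, and C3 with O6. The links between the pairs are the ones that go. C2-C3 breaks, and C8-O6 breaks. C2-C8 rises to a double bond, and O6-C3 rises to a double bond. The oxazole and the double bond from C3 to the alkene carbon stand as drawn on both sides, and no hydrogen changes its atom.

The four-membered ring is gone. C8 now bears two double bonds, one to its carbonyl oxygen and one to C2, which gives the unsubstituted ketene with a methylene end. C3 now bears two double bonds as well, one to O6 and one to the alkene carbon, which gives a second ketene with the oxazole on its carbon end.

Counted from the reactant at its lowest located minimum; in this class one molecule passes through the saddle point; all at B3LYP-D3(BJ)/def2-SVP, geometries and harmonic frequencies too, as an ideal gas at 298.15 K and 1 atm. From electronic to Gibbs free energy a barrier adds three changes: zero-point energy, thermal enthalpy, and entropy times minus the temperature. A correction of -2.9 kcal/mol leads from 38.4 kcal/mol in electronic energy to 35.5 kcal/mol in free energy. The entropy term alone comes to -0.4 kcal/mol: a single molecule keeps its translation and nearly all its rotation on the way to the saddle point. 55 reactions of the class are counted: their median correction is -3.2 kcal/mol, and four of five run from -3.7 kcal/mol to -2.8 kcal/mol; here it lies inside that range. What to try on a further reaction of the class: take off 3.2 kcal/mol, allow a margin of 0.5 kcal/mol; at least four cases in five stayed inside that. For this reaction the median correction gives 35.2 kcal/mol, the computed barrier 35.5 kcal/mol: a gap of 0.3 kcal/mol, inside the margin.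

How often such an estimate holds was counted on some computed cases of the class; for further cases it may hold less often.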